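Which groups sit on the reacting atoms? The step as drawn is `C[C:2]1(C)[C:9](=O)[CH:4]=[C:8]1C1OCCO1>>C[C:2](C)=[C:8](C1OCCO1)[CH:4]=[C:9]=O`. The reactant is a cyclobutenone: a four-membered ring of C2, C9, C4 and C8. C2 is the saturated corner and carries two methyl groups, C9 is the carbonyl carbon, C4 bears a single hydrogen, and C8 bears the dioxolane ring through the carbon between that ring's two oxygens. C4 and C8 share the ring's double bond, so the carbonyl group at C9 stands next to that double bond on one side and next to the quaternary C2 on the other.

Which bond is lost? C2 and C9 are neighbours in the reactant. In `C[C:2](C)=[C:8]([CH:4]=[C:9]=O)C1OCCO1` they stand at the two ends of an open chain, with C8 and C4 between them, so C9-C2 breaks. Nothing closes anywhere: the four-membered ring opens, no new ring appears, and the dioxolane ring stays as drawn on C8.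

What becomes of the other ring bonds? C2 has lost a carbon neighbour and keeps its two methyl groups and C8. C8-C2 rises to a double bond, an alkene with both methyl groups on C2 and the dioxolane ring on C8. C4-C8 drops to a single bond. C9-C4 rises to a double bond. The end of the chain is a ketene: C9 keeps its oxygen and has two neighbours, each joined to it by a double bond.

So every bond of the old ring changes, and the carbonyl carbon of the reactant ends as the central carbon of the ketene. How high is the barrier to this opening?

No structure was relaxed in a solvent: each number there rests on single points at the gas-phase geometries and is set against the gas phase; energies are electronic, at B3LYP-D3(BJ)/def2-SVP, the barrier counted from the minimum at the reactant end of the path; 0.5 kcal/mol or less counts as about the same. The calculation gives this ring opening a barrier of 27.8 kcal/mol in the gas phase. In acetonitrile the conductor-like model raises the barrier by 1.8 kcal/mol and SMD raises it by 2.0 kcal/mol. In toluene the conductor-like model raises the barrier by 1.0 kcal/mol and SMD raises it by 1.1 kcal/mol. Of the two solvents in the conductor-like model, acetonitrile gives the higher barrier, by 0.8 kcal/mol.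

Charges are IAO charges. The labelled atoms are C2 with its two methyl groups, the carbonyl carbon C9, the ring carbon C4, and C8 with the dioxolane ring; at them C9-C2 breaks, C9-C4 rises to a double bond, C8-C2 rises to a double bond, and C4-C8 drops to a single bond. At the transition state the labelled atoms bear 0.13 e more charge, signs aside, than at the reactant end of the path. In every 100 steps computed alike whose labelled atoms bear over 0.10 e more charge, signs aside, at the transition state, acetonitrile in the conductor-like model lowers the barrier in 64, raises it in 16 and leaves it about the same in 20: this step belongs to the 16 with the higher barrier; in SMD acetonitrile raises this step's barrier.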